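I start with the drawn structures. The first molecule is `CN(C)C(=O)[CH:4]=[N+:3]=[N-:1]`. Its C4 bears one hydrogen, a dimethylamide carbonyl and the diazo nitrogen N3, and N1 sits at the open end. The second molecule is `[CH2:2]=[CH:9]C(N)=O`. Its C9 carries a primary amide group, and C2 is a plain methylene end. The product `CN(C)C(=O)[C@H:4]1[CH2:2][C@@H:9](C(N)=O)[N:1]=[N:3]1` is a ring of five atoms. I commit to the bond list. C4-C2 forms. N1-C9 forms. C2-C9 drops to a single bond, and so does C4-N3.

Now the estimate from the structures alone. The forecaster reasoned that the carbon end of the diazo unit would reach for the unsubstituted alkene carbon, with the terminal nitrogen expected to close onto the amide-bearing carbon. It reasoned that the amide on the diazo carbon should damp the dipole, and that the alkene should be only mildly activated. A middling climb was therefore expected. For the energy balance, the forecaster argued that two new sigma bonds would replace two pi bonds. It thought that the diazo group should release a good deal of energy on conversion to a cyclic azo unit. The forecaster assumed that lost amide conjugation would take a little back, so that the step should still end well below its start.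

I need a convention next: unless something else is named, an energy here is an electronic energy at ωB97M-V/def2-TZVP on geometries from B3LYP-D3(BJ)/def2-SVP in the gas phase, and a barrier is counted from the separated molecules. For this saddle point the calculation finds a barrier in electronic energy above the separated molecules at ωB97M-V/def2-TZVP//B3LYP-D3(BJ)/def2-SVP in the gas phase that comes to 13.1 kcal/mol. On the height of the climb, the blind forecast of 17.0 kcal/mol for the barrier in electronic energy above the separated molecules at ωB97M-V/def2-TZVP//B3LYP-D3(BJ)/def2-SVP in the gas phase lies 3.9 kcal/mol over the calculated value. The other side of the step shows a reaction energy in electronic energy between the separate, relaxed molecules of the two sides at ωB97M-V/def2-TZVP//B3LYP-D3(BJ)/def2-SVP in the gas phase that comes to -37.1 kcal/mol. The blind forecast of -36.0 kcal/mol for the reaction energy in electronic energy between the separate, relaxed molecules of the two sides at ωB97M-V/def2-TZVP//B3LYP-D3(BJ)/def2-SVP in the gas phase lies 1.1 kcal/mol over the calculated value and counts as a hit.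

One saddle point, several quotable numbers. I change the level only: keeping the structures of the saddle point and of the minima on both sides as B3LYP-D3(BJ)/def2-SVP gave them, the barrier in electronic energy above the separated molecules in the gas phase is 7.2 kcal/mol at B3LYP-D3(BJ)/def2-SVP, 9.9 kcal/mol at M06-2X/6-31G(d), 6.6 kcal/mol at PBE0-D3(BJ)/def2-SVP and 13.1 kcal/mol at ωB97M-V/def2-TZVP. Against the geometry's own level, going from B3LYP-D3(BJ)/def2-SVP to M06-2X/6-31G(d)//B3LYP-D3(BJ)/def2-SVP, in electronic energy in the gas phase, raises the barrier, counted from the separated molecules, by 2.7 kcal/mol. For the remaining functional, going from B3LYP-D3(BJ)/def2-SVP to PBE0-D3(BJ)/def2-SVP//B3LYP-D3(BJ)/def2-SVP, in electronic energy in the gas phase, moves the barrier, counted from the separated molecules, by 0.6 kcal/mol, which counts as about the same.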